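Bonds change around a single rhodium centre in this step, and a hydride passes from the metal to an alkene carbon: `[RhH:1]<-1(<-[P](C2CCCCC2)(C2CCCCC2)C2CCCCC2)(<-[C-:3]#[O+])(<-[C-]#[O+])<-[CH2:5]=[CH:4]1c1c(nn(c(=O)c1N)C)C1CCCC1>>[Rh:1](<-[P](C1CCCCC1)(C1CCCCC1)C1CCCCC1)(<-[C-]#[O+])([C@H:4](c1c(C2CCCC2)nn(C)c(c1N)=O)[CH3:5])<-[C-:3]#[O+]`. In the drawing C5-H1 forms while Rh1-H1 and Rh1-C5 break. The neural network potential OrbMol v2 gave the structures and energies. In the starting complex Rh1 bears tricyclohexylphosphine and two carbon monoxide ligands. The same metal also holds the hydride H1 and the side-on alkene C4-C5. The terminal carbon C5 is a methylene group, and C4 bears a six-membered ring with neighbouring nitrogen atoms. That ring carries a methyl group on nitrogen, a ring carbonyl, an amino group and a cyclopentyl group, and the amino and cyclopentyl groups flank the ring carbon attached to C4. In kind, the step is an insertion of an alkene into a rhodium-hydrogen bond that gives the branched alkyl. In the final drawing C5 is a methyl group, while C4 remains on rhodium with its own hydrogen, the ring and a fixed configuration.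

The drawing leaves the geometry open. How does the alkene stand towards the hydride at the outset? The alkene starts turned across the bond from Rh1 to H1 and must line up on the way. How far has the hydrogen travelled at the crest of the step? Rh1-H1 is 1.56 Å in the starting form and 1.64 Å at the top of the barrier, and at the top of the barrier C5-H1 is 1.50 Å, in the final form 1.09 Å. How firmly does the metal still hold both alkene carbons there? Rh1-C5 is 2.30 Å at the top of the barrier, and Rh1-C4 comes to 2.27 Å at the top of the barrier. What triangle do the migrating atoms form with the metal? The angle Rh1-H1-C5 is 94° at the top of the barrier, and the angle C4-Rh1-H1 measures 76° at the top of the barrier. What happens to the carbon skeleton and to the carbonyl group on C3? C4-C5 runs from 1.40 Å through 1.42 Å at the top of the barrier to 1.54 Å, and Rh1-C3 moves from 1.93 Å through 1.96 Å at the top of the barrier to 1.88 Å.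

What does the passage over this crest cost in energy? OrbMol v2 was fitted to ωB97M-V/def2-TZVPD, and a small network trained at that level on like steps corrected its electronic energies. Electronic energies include no zero-point energy, while a hydrogen moves in this step. Barriers start from the first minimum, in gas-phase electronic energy. The insertion has a 12.8 kcal/mol barrier. One initial conformer lies behind the barrier. How do the two ends of the step compare? End minus start is -0.5 kcal/mol, too little to call one the lower. Which arrangements around rhodium enter these figures? Only the drawn arrangement enters them, and no rearranged form was computed.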